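A: On seeing the two structures, the forecaster thought of an acyl carbon changing partners inside a ring. The reactant is `C[C:9]1=[C:2](N)C[C:7](=O)[O:1]1`, a five-membered ring in which O1 sits between C7 and C9. The product is `C[C:9](=[O:1])[C@:2]1(N)C[C:7]1=O`, a three-membered ring with an acetyl group and an amino group on C2.

B: Which bonds have to change?

A: The labelled reaction is `C[C:9]1=[C:2](N)C[C:7](=O)[O:1]1>>C[C:9](=[O:1])[C@:2]1(N)C[C:7]1=O`. C7-O1 breaks and C7-C2 forms. C9-O1 rises to a double bond and C9-C2 drops to a single bond. The reacting atoms C7, O1, C9 and C2 make a ring of four.

B: And what did the forecaster make of the energetics?

A: The forecaster judged that the product, a ketone inside a three-membered ring, would be costly to make. It reasoned that the step should therefore run uphill, and that the transition state should look like the product side. The forecaster mistakenly thought the amino group on C2 would help that carbon attack C7 (an enamine nitrogen instead makes the far carbon, here C9, more nucleophilic), but it expected this supposed help to fall short of making the step easy. It expected the ring to have to bend severely for C2 to reach C7, so the barrier was guessed to be high.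

B: Did it commit to lengths?

A: Yes. The forecaster pictured the carbon-oxygen bond as considerably stretched at the saddle point. It expected the new carbon-carbon bond to be somewhat the shorter of the two.

B: Then the geometry. Where do the two bonds start and end?

A: The calculation gives C7-O1 at 1.37 Å at the reactant end of the path, and for the new bond C7-C2 at 1.50 Å at the product end of the path. At the saddle point it finds 1.91 Å for C7-C2 and 2.26 Å for C7-O1 at the transition state.

B: How far along is each bond in electronic terms?

A: A word on definitions: the bond orders are of Wiberg's kind, in the IAO basis and the charges are IAO charges, at B3LYP-D3(BJ)/def2-SVP. The calculation gives a C7-C2 bond order of 0.40 at the transition state and a C7-O1 bond order of 0.18. In terms of progress, C7-O1 has made 84% of its change in bond order, while C7-C2 has made 45% of its change in bond order.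

B: What about the sequence along the path?

A: The path runs in one stage, and along the path C7-O1 changes before C7-C2.

B: Does O1 take up charge as it leaves C7?

A: The calculation puts a charge of -0.32 e on O1 at the reactant end of the path and a charge of -0.52 e on O1 at the transition state.

B: Now the height.

A: For the convention, energies are given in electronic energy at ωB97M-V/def2-TZVP//B3LYP-D3(BJ)/def2-SVP in the gas phase, unless something else is named, and a barrier is counted from the minimum at the reactant end of the path. The calculation gives a barrier of 56.1 kcal/mol in electronic energy above the minimum at the reactant end of the path at ωB97M-V/def2-TZVP//B3LYP-D3(BJ)/def2-SVP in the gas phase. Across the whole step it gives a reaction energy of 39.0 kcal/mol in electronic energy between the minima at the two ends of the path at ωB97M-V/def2-TZVP//B3LYP-D3(BJ)/def2-SVP in the gas phase.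

B: Go through the guesses one at a time. The barrier?

A: On the barrier, the blind forecast of 44.0 kcal/mol for the barrier in electronic energy above the minimum at the reactant end of the path at ωB97M-V/def2-TZVP//B3LYP-D3(BJ)/def2-SVP in the gas phase came out 12.1 kcal/mol too low.

B: The position of the saddle point?

A: There, the blind forecast that the transition state would be late holds: the transition state is late.

B: The carbon-carbon distance?

A: For that bond, the blind forecast of 1.95 Å for C7-C2 at the transition state came out 0.04 Å too long, which counts as a hit.

B: And the carbon-oxygen distance?

A: For that one, the forecast of 2.05 Å for C7-O1 came out 0.21 Å too short.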